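Notes to self, one step: `C[C:6](=O)[CH:3](N)/[N:1]=[CH:2]\C>>C[C:6](=O)[CH:2](C)/[N:1]=[CH:3]\N`.

The forecaster thought at once of an acetyl group shifting across a carbon-nitrogen double bond. Reading the drawing first: on the left, C3 carries the amino group, N1, the acetyl carbon C6 and a hydrogen. N1 is doubly bonded to C2, and C2 carries a methyl group and a hydrogen. On the right, C2 carries that methyl group, N1, C6 and its hydrogen, and N1 is doubly bonded to C3, which keeps the amino group. The ketone stays intact on both sides, with C6 still bound to its oxygen and its own methyl group. So C3-C6 breaks, C6-C2 forms, C3-N1 rises to a double bond and C2-N1 drops to a single bond. No other bond changes.

The forecaster pictured a transition state with a ring of four atoms, C3, N1, C2 and C6, with C6 bridging the two ends of the imine unit. The forecaster reasoned that a concerted migration across three atoms would be orbitally awkward. The barrier should then stand above that of an ordinary addition. The forecaster thought polar character would help somewhat. The forecaster mistakenly held that negative charge at C3 should spread over the amino group and the imine nitrogen, though the amino group is a lone-pair donor and resonance carries such a charge to C2 instead. C6 should tolerate partial positive charge next to its carbonyl oxygen. The forecaster argued that separating charge would still be expensive.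

For the look of the transition state, the forecaster turned to the two ends. The forecaster reasoned that the amino lone pair would conjugate with the new double bond in the product. The forecaster concluded that the step should run clearly downhill. The forecaster inferred that the transition state would be early and would resemble the reactant. C3-C6 should be stretched only moderately at that point, and C6-C2 should still be long, with the new bond undeveloped.

Now the calculation. What follows is electronic energy at ωB97M-V/def2-TZVP on geometries from B3LYP-D3(BJ)/def2-SVP in the gas phase wherever nothing else is named, with each barrier counted from the minimum at the reactant end of the path. The transition state has a single imaginary frequency of 743i cm-1, and the path runs in one stage.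

First the height. The computed climb is a barrier of 65.8 kcal/mol in electronic energy above the minimum at the reactant end of the path at ωB97M-V/def2-TZVP//B3LYP-D3(BJ)/def2-SVP in the gas phase. The blind forecast of 40.0 kcal/mol for the barrier in electronic energy above the minimum at the reactant end of the path at ωB97M-V/def2-TZVP//B3LYP-D3(BJ)/def2-SVP in the gas phase was 25.8 kcal/mol too low. The step closes with a reaction energy in electronic energy between the minima at the two ends of the path at ωB97M-V/def2-TZVP//B3LYP-D3(BJ)/def2-SVP in the gas phase that comes to -12.0 kcal/mol.

Then the geometry, starting with the bond that breaks. The path opens with C3-C6 at 1.55 Å at the reactant end of the path and reaches C3-C6 at 2.12 Å at the transition state. The forecast of 2.02 Å for C3-C6 was 0.10 Å too short, which counts as a hit.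

Now the new bond. For it the calculation has C6-C2 at 1.54 Å at the product end of the path and C6-C2 at 2.15 Å at the transition state. The forecast of 2.30 Å for C6-C2 was 0.15 Å too long, which counts as a hit. Of the stretching of the two forming and breaking bonds in the imaginary mode, C6-C2 makes up 59%.

Lengths alone leave open how far each bond has come, so bond orders are next. The scale for them: the charges are IAO charges and the bond orders are of Wiberg's kind, in the IAO basis, at B3LYP-D3(BJ)/def2-SVP. The bonds to C6 show a C6-C2 bond order of 0.35 at the transition state and a C3-C6 bond order of 0.31. The pair around N1 shows a C3-N1 bond order of 1.27 and a C2-N1 bond order of 1.27.

Put as progress, C6-C2 stands at 35% of its change in bond order, and C3-C6 stands at 67% of its change in bond order. At the transition state, C6-C2 is less advanced than C3-C6. On average the two forming and breaking bonds stand at 51% of their change in bond order at the transition state, with a synchronicity of 0.69 at the transition state.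

Position of the saddle point along the path: the blind forecast that the transition state would be early does not hold: the transition state is central.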